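`FC(F)/[N:7]=[CH:8]/[C:5]1=[C:9]([CH3:6])CCC1`

Student: How does H6 get from the methyl group of this molecule onto the nitrogen, and what does the trip cost?

Tutor: Let us begin with the drawing and see what sits where: `FC(F)/[N:7]=[CH:8]/[C:5]1=[C:9]([CH3:6])CCC1>>FC(F)[NH:7]/[CH:8]=[C:5]1/CCC[C:9]1=[CH2:6]`. On the left, N7 carries the difluoromethyl group and is doubly bonded to C8. C8 bears one hydrogen and is attached to C5. C5 is a ring carbon, doubly bonded to C9, the next ring atom. C9 carries the methyl group, whose carbon is C6, and H6 is one of the hydrogens of that methyl group. The ring in the drawing has five members. On the right, the former H6 stands on N7, so the H6-N7 bond forms and the H6-C6 bond breaks. The drawing also demands that C6-C9 rises to a double bond and C5-C8 rises to a double bond, while C9-C5 drops to a single bond and C8-N7 drops to a single bond.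

As drawn, from left to right, this step is a [1,5] sigmatropic shift of hydrogen from a methyl group, cis to the imine carbon and facing the lone pair of nitrogen, to the nitrogen of a 1-azadiene, giving a dienamine.

Now take the structures alone and ask what a forecaster would say. The forecaster pictured one cyclic transition state that shares H6 between C6 and N7. From that picture one would expect a path in one stage. The forecaster argued that the breaking and the forming bond would change together. It reasoned that the hydrogen would still have to bridge a carbon and a nitrogen along a nonlinear route. The forecaster judged that this bridging would set the height of the barrier. It concluded that a hydrogen shared between two heavy atoms would keep the transition state central.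

Now we turn to the calculation, where two conventions apply. Unless something else is named, an energy here is an electronic energy at B3LYP-D3(BJ)/def2-SVP in the gas phase and a barrier is counted from the minimum at the reactant end of the path. The bond orders are of Wiberg's kind, in the IAO basis.

With those in hand, keep your eye on H6 and on its two neighbours C6 and N7: 5% of the way along the stretch of the path in which the bonds change, the electronic energy at B3LYP-D3(BJ)/def2-SVP in the gas phase lies 12.0 kcal/mol above the minimum at the reactant end of the path; H6-N7 measures 1.91 Å (bond order 0.06), H6-C6 measures 1.10 Å (0.87).

Where does the transition state lie on that stretch? The transition state lies at 43% of the stretch of the path in which the bonds change. The blind forecast that the transition state would be central holds: at the transition state the two forming and breaking bonds stand, on average, at 52% of their change in bond order; under 40% counts as early and over 60% as late, so it is central; the per cent of the stretch measures something else, the place on the way.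

And do H6-N7 and H6-C6 change together, or one after the other? H6-N7 reaches half of its change at 44% of the stretch of the path in which the bonds change, and H6-C6 reaches half of its change at 42% of that stretch. The blind forecast that the two bonds would change together along the path is left without a verdict here.

How high is the transition state? The calculation arrives at a 31.0 kcal/mol barrier above the minimum at the reactant end of the path, in electronic energy at ωB97M-V/def2-TZVP//B3LYP-D3(BJ)/def2-SVP in the gas phase. Beside it stands a 27.6 kcal/mol barrier above the minimum at the reactant end of the path, in electronic energy at B3LYP-D3(BJ)/def2-SVP in the gas phase. The blind forecast of 36.0 kcal/mol for the barrier in electronic energy above the minimum at the reactant end of the path at B3LYP-D3(BJ)/def2-SVP in the gas phase proved 8.4 kcal/mol too high.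

Then look at H6-N7 and H6-C6 once more: 75% of the way along the stretch of the path in which the bonds change, the electronic energy at B3LYP-D3(BJ)/def2-SVP in the gas phase lies 15.5 kcal/mol above the minimum at the reactant end of the path; H6-N7 measures 1.04 Å (bond order 0.78), H6-C6 measures 1.81 Å (0.09). The path goes on beyond the point at 75% of that stretch: the energy there is still 11.5 kcal/mol above the minimum at the product end of the path. The step carries a 4.0 kcal/mol reaction energy between the minima at the two ends of the path, in electronic energy at B3LYP-D3(BJ)/def2-SVP in the gas phase.

How many stages does the path run in? The blind forecast that the path would run in one stage holds: the path runs in one stage.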